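Which bonds have to be made and broken in the step `[CH:7]#[N+:6][CH2-:5].C/[N:1]=[CH:2]/CC(F)F>>C[N:1]1[CH2:5][N:6]=[CH:7][C@H:2]1CC(F)F`, and what stands on each side of it?

As drawn, from left to right, this step is a 1,3-dipolar cycloaddition of a nitrile ylide to an imine.

Two bonds form, C7-C2 and C5-N1, and none of the drawn bonds breaks. C2-N1 drops to a single bond. The link between N6 and C7, a triple bond in the nitrile ylide, is a double bond in the product. The nitrile ylide is a chain of three heavy atoms: C7 carries one hydrogen, N6 carries the formal positive charge and no hydrogen, and C5 is a methylene end with the formal negative charge. The imine is neutral. Its N1 carries a methyl group, and its C2 carries one hydrogen and a methylene group joined to a carbon with two fluorine atoms and one hydrogen. The product has no formal charges and is a five-membered ring of three carbon atoms and two nitrogen atoms. Its ring atoms, in order, are N1, C5, N6, C7 and C2. In the product, N1 has three carbon neighbours: the methyl carbon, C5 and C2. C2 is drawn as a stereocentre, with four different neighbours: hydrogen, N1, C7 and the fluorinated chain.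

Reaction energies are differences between the separate, relaxed molecules of the two sides; both levels are run on one set of geometries, from B3LYP-D3(BJ)/def2-SVP; the energies are electronic, in the gas phase. From B3LYP-D3(BJ)/def2-SVP to ωB97M-V/def2-TZVP this step's reaction energy goes from -61.4 kcal/mol to -66.3 kcal/mol; that is a shift of -4.9 kcal/mol. In this class, with 45 steps counted, the median shift is -4.8 kcal/mol, with eight of ten between -5.6 kcal/mol and -3.9 kcal/mol; this step is among those counted and lies inside that span. For a further step in this class, take 4.8 kcal/mol off its reaction energy at B3LYP-D3(BJ)/def2-SVP to estimate the one at ωB97M-V/def2-TZVP, allowing 0.9 kcal/mol, as far as that span reaches from the median; the margin tells how well the one level can stand in for the other in this class, not how accurate either is. For this step the rule yields -61.4 kcal/mol less 4.8 kcal/mol, that is -66.2 kcal/mol; at ωB97M-V/def2-TZVP the calculation gives -66.3 kcal/mol, a gap of 0.1 kcal/mol, inside the margin.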